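The groups at the reacting atoms can be read off the drawing: `C1COC([c:10]2[n:3][n:1][cH:2][n:5][n:4]2)O1.CO[C:9]#[CH:6]>>CO[C:9]1=[CH:6][C@@:10]2(C3OCCO3)[N:3]=[N:1][C@@H:2]1[N:5]=[N:4]2`.

As drawn, from left to right, this step is a Diels-Alder reaction of an azine with an alkyne.

What does the azine carry? `[cH:2]1[n:1][n:3][c:10](C2OCCO2)[n:4][n:5]1` is a six-membered ring of four nitrogens and two carbons. The nitrogens stand in two pairs, N1 with N3 and N4 with N5, and C10 and C2 separate the pairs. C10 bears a dioxolane ring, attached through the carbon that lies between that ring's two oxygens. C2 bears a hydrogen.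

What does the alkyne carry? In `[CH:6]#[C:9]OC` the triple bond joins C9 and C6. C9 bears a methoxy group through its oxygen, and C6 is the terminal carbon with a hydrogen.

Which bonds change? Two bonds form. C2-C9 joins the ring carbon with the hydrogen to the alkyne carbon with the methoxy group. C10-C6 joins the ring carbon with the dioxolane to the terminal alkyne carbon. C9-C6 passes from a triple bond to a double bond. In the azine ring, C2-N5, C2-N1, N4-C10 and N3-C10 each drop to a single bond, while N5-N4 and N1-N3 each rise to a double bond.

What is new in the product? `CO[C:9]1=[CH:6][C@:10]2(C3OCCO3)[N:4]=[N:5][C@H:2]1[N:1]=[N:3]2` is a bicycle with C10 and C2 as its bridgeheads, linked by three bridges of two atoms each: N1-N3, N5-N4 and C9-C6. C10 now bears four single bonds, to the dioxolane ring, N3, N4 and C6. C2 bears four as well, to its hydrogen, N1, N5 and C9.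

Counted from the separated molecules: electronic energies, gas phase, geometries from B3LYP-D3(BJ)/def2-SVP throughout. 17.9 kcal/mol at B3LYP/def2-SVP, 9.7 kcal/mol at B3LYP-D3(BJ)/def2-SVP: this step's barrier moves by -8.2 kcal/mol between the two. Computed alike, 182 steps of its class show a median move of -9.1 kcal/mol; the middle eight tenths reach from -10.9 kcal/mol to -7.2 kcal/mol: this step lies inside that span. For a next step computed alike, put the B3LYP-D3(BJ)/def2-SVP barrier at the B3LYP/def2-SVP barrier plus the class's median, allowance 1.9 kcal/mol: of the steps counted, eight of ten or more bear that out. With nothing added this step's barriers at B3LYP/def2-SVP and at B3LYP-D3(BJ)/def2-SVP lie 8.2 kcal/mol apart; once the median is added the distance is 0.9 kcal/mol (the sum: 8.8 kcal/mol): within the allowance. The 182 steps counted include this step.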